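Question: what number is "the barrier" of the step `c1coc([CH2:8][OH:6])n1.C[C:7](CF)=[O:5]>>c1coc([CH:8]=[O:6])n1.C[C@H:7](CF)[OH:5]`, and how far does that number move with the level of theory and with the medium?

H8-C8 and O6-H6 break, while H8-C7 and H6-O5 form. H8 passes from C8 to C7, and H6 passes from O6 to O5. C8-O6 rises to a double bond, and C7-O5 drops to a single bond. Only H8 and H6 change partners.

On the left stand `[OH:6][CH2:8]c1ncco1` and `C[C:7](=[O:5])CF`. The five-membered ring of the alcohol holds one oxygen and one nitrogen, and the carbon between those two ring atoms bears the side chain. The partner is a ketone whose carbonyl carbon carries a methyl group and a fluoromethyl group. On the right stand `[O:6]=[CH:8]c1ncco1` and `C[C@@H:7]([OH:5])CF`. The ring comes through unchanged and now bears an aldehyde group. C7 ends up with four different groups: methyl, fluoromethyl, the former H8 and the hydroxyl group of O5.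

The step drawn here, read from left to right, is an uncatalysed transfer of two hydrogens from an alcohol to a carbonyl group.

How high is the saddle point of this transfer? How far does the figure move when the energy is taken at other levels on the same structures? How far does it move in a continuum medium? And where does the step end?

Every figure needs its convention: unless something else is named, barriers are counted from the separated molecules and given in electronic energy, in the gas phase, at ωB97M-V/def2-TZVP//B3LYP-D3(BJ)/def2-SVP. For this transfer the calculation finds a 32.4 kcal/mol barrier above the separated molecules, in electronic energy at ωB97M-V/def2-TZVP//B3LYP-D3(BJ)/def2-SVP in the gas phase.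

Now the other levels, set side by side: on the geometries optimised at B3LYP-D3(BJ)/def2-SVP, the saddle point's and those of the minima on both sides, the barrier in electronic energy above the separated molecules in the gas phase comes to 21.3 kcal/mol at B3LYP-D3(BJ)/def2-SVP, 31.0 kcal/mol at M06-2X/6-311+G(d,p), 25.3 kcal/mol at PBE0-D3(BJ)/def2-TZVP, 26.1 kcal/mol at ωB97X-D/def2-SVP and 32.4 kcal/mol at ωB97M-V/def2-TZVP.

Read one by one, going from B3LYP-D3(BJ)/def2-SVP to M06-2X/6-311+G(d,p)//B3LYP-D3(BJ)/def2-SVP, in electronic energy in the gas phase, raises the barrier, counted from the separated molecules, by 9.7 kcal/mol. Next, going from B3LYP-D3(BJ)/def2-SVP to PBE0-D3(BJ)/def2-TZVP//B3LYP-D3(BJ)/def2-SVP, in electronic energy in the gas phase, raises the barrier, counted from the separated molecules, by 4.0 kcal/mol. Likewise, going from B3LYP-D3(BJ)/def2-SVP to ωB97X-D/def2-SVP//B3LYP-D3(BJ)/def2-SVP, in electronic energy in the gas phase, raises the barrier, counted from the separated molecules, by 4.8 kcal/mol.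

The medium comes last among the things varied. With the first continuum model, the barrier, counted from the separated molecules, rises by 1.1 kcal/mol on the way from the gas phase into a conductor-like polarizable continuum model of acetonitrile, at B3LYP-D3(BJ)/def2-SVP, in electronic energy. With a second model of the same solvent, the barrier, counted from the separated molecules, moves by 0.7 kcal/mol on the way from the gas phase into the SMD (solvation model based on density) continuum model of acetonitrile, at B3LYP-D3(BJ)/def2-SVP, in electronic energy: the two values count as about the same. With a different solvent, the barrier, counted from the separated molecules, moves by 0.7 kcal/mol on the way from the gas phase into a conductor-like polarizable continuum model of toluene, at B3LYP-D3(BJ)/def2-SVP, in electronic energy: the two values count as about the same.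

There remains the end of the path, where the aldehyde and the new alcohol stand. The step has a reaction energy that comes to 7.7 kcal/mol between the minima at the two ends of the path, in electronic energy at B3LYP-D3(BJ)/def2-SVP in the gas phase. The step has a reaction energy that comes to 8.8 kcal/mol between the minima at the two ends of the path, in electronic energy at ωB97M-V/def2-TZVP//B3LYP-D3(BJ)/def2-SVP in the gas phase.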